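Start with what is on the page: `c1ccc(-n2ncc(/[CH:6]=[CH:2]/C(=O)c3ccccc3)n2)cc1.[cH:5]1[cH:3][cH:4]o[cH:1]1>>c1c(cccc1)-n1ncc([C@H:6]2[C@@H:2]([C@H:4]3O[C@@H:1]2[CH:5]=[CH:3]3)C(=O)c2ccccc2)n1`. Read left to right, the step is a Diels-Alder reaction.

The substrate is an alkene with C2 double-bonded to C6. C2 carries a benzoyl group, and C6 carries a triazole ring that bears a phenyl group. The furan is a five-membered ring with one oxygen. That oxygen is joined to C1 and C4. Two new bonds form, C6-C1 and C2-C4. C2-C6 falls to a single bond. C1-C5 and C3-C4 each drop to a single bond, and C5-C3 becomes double. In the product the oxygen bridges C1 and C4. For anyone planning this pairing, two questions come up. How high is the barrier, and how long are the two new bonds at the transition state?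

The forecaster had the drawings, the changing bonds, the method and what was asked, but no number. The forecaster reasoned that furan would be a poor diene because it would have to give up the stabilisation of its ring. It expected the product to be only modestly stable. The forecaster expected a group on each alkene carbon to raise the barrier. It judged that the benzoyl ketone would lower the acceptor orbital of the alkene and that the triazole ring would help a little further. Neither group should activate the alkene as strongly as two acceptors on one carbon would. Then the forecaster guessed one figure for the barrier.

The forecaster reasoned that the ketone would be the stronger acceptor, so C6 should be the more electrophilic end of the alkene. It expected C1 of the furan to bond to that end more strongly than C4 would bond to C2. The forecaster argued that the triazole on C6 would compete as an acceptor and would moderate that difference without reversing it. The forecaster guessed one length for C6-C1 at the transition state and a clearly longer one for C2-C4.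

Now the calculation. Both energies and geometries were produced by a neural network potential named OrbMol v2. The potential imitates ωB97M-V with def2-TZVPD. A small network trained on like steps at the potential's target DFT level corrected geometries and energies alike. Counting starts at the complex of both partners, in gas-phase electronic energy.

Height comes first. The furan and the substrate face a 24.0 kcal/mol barrier. The blind forecast of 24.0 kcal/mol for the barrier came out right to the printed digit. The step as drawn comes with an energy change of -5.1 kcal/mol, from one end of the path to the other. The barrier is counted from a single conformer and arrangement of the partners, and a lower one is not ruled out.

Next come the bonds at the transition state. Charges and Wiberg bond orders are from GFN2-xTB. The two new bonds show a bond order of 0.42 for C6-C1 at the transition state and a bond order of 0.31 for C2-C4. The alkene bond of the substrate has a bond order of 1.37 for C2-C6. The furan ring has a bond order of 1.28 for C1-C5, a bond order of 1.56 for C5-C3 and a bond order of 1.31 for C3-C4.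

Now the distances, with the product as the yardstick. The product has C6-C1 of length 1.57 Å at the path's end and C2-C4 measuring 1.57 Å at the path's end. The saddle point has a C6-C1 length of 2.02 Å. The forecast of 2.05 Å for C6-C1 proved 0.03 Å too long. The other new bond appears with C2-C4 at 2.20 Å at the transition state. The forecast of 2.45 Å for C2-C4 lay 0.25 Å too long. The carbonyl group on the alkene lies under the diene (endo), and the other approach is not told here.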